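The drawn structures come first: `s1c(ccc1/[CH:3]=[CH:8]/C(c1c(ccc(c1)OCC)O)=O)C.C1[CH:1]=[CH:6][CH:9]=[CH:7]1.c1(C(F)(F)F)cc(cc(c1)C(F)(F)F)NC(NC1CCCCC1)=S>>c1cc(sc1[C@H:3]1[C@H:1]2[CH:6]=[CH:9][C@@H:7]([C@@H:8]1C(c1c(ccc(c1)OCC)O)=O)C2)C.c1(NC(NC2CCCCC2)=S)cc(cc(C(F)(F)F)c1)C(F)(F)F`

Read left to right, the step is a Diels-Alder reaction of an unsaturated carbonyl compound with a thiourea beside it.

What do the drawings show? In the substrate, C8 and C3 share a double bond. C8 is bonded to the carbonyl carbon, and C3 bears the methylthiophene ring. In the cyclopentadiene, C1-C6 and C9-C7 are double bonds, and C6-C9 is the single bond between them. In the product, C3-C1 and C8-C7 are new bonds. There C8-C3, C1-C6 and C9-C7 have dropped to single bonds, and C6-C9 has risen to a double bond. The aryl cyclohexyl thiourea stands unchanged on both sides of the arrow.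

What would somebody make of these structures? The forecaster was given the drawings, the changing bonds, the method and what was asked, and no number. The forecaster reasoned that the thiourea and the ortho hydroxyl group would both donate to the carbonyl oxygen. It reasoned that the ketone would then pull more strongly on the alkene. The forecaster expected the greatest electrophilic character on C3. The diene should attack there through C1, and C8 should bond to C7 behind it. The forecaster expected a short C3-C1 contact and a clearly longer C8-C7 contact at the saddle point.

The height of the barrier was a separate question. The forecaster judged the diene very reactive and the carbonyl doubly activated, which should lower the barrier. The forecaster also reasoned that the alkene would partly lose its conjugation with the thienyl ring and the aroyl group, which should raise it. The forecaster concluded that these effects would balance in one estimate.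

How high is the barrier in the calculation?

Both geometries and energies were obtained with a neural network potential named OrbMol v2. The potential approximates ωB97M-V with def2-TZVPD. Geometries and energies both include a correction from a small network trained on like steps at the potential's target DFT level.

Numbers mean gas-phase electronic energy, counted from the minimum at the start of the path; in that minimum the molecules form a single complex.

For the step as a whole, the calculation shows an energy of reaction of -17.2 kcal/mol between the two end minima, where the products remain together as one complex. The climb comes out as a 24.0 kcal/mol barrier. The blind guess of 15.5 kcal/mol for the barrier came out 8.5 kcal/mol too low. A single arrangement and conformer of the partners was followed, and a lower one may exist.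

How far have the bonds changed at the transition state? The bond orders are Wiberg's, taken from GFN2-xTB. The alkene bond of the substrate has a C8-C3 bond order of 1.37 at the transition state. The bonds of the diene show a C1-C6 bond order of 1.43, a C6-C9 bond order of 1.39 and a C9-C7 bond order of 1.50. The new bonds carry a C3-C1 bond order of 0.36 and a C8-C7 bond order of 0.25.

What lengths do the new bonds have? The computed structures give C3-C1 at 1.56 Å at the path's end and a C8-C7 distance of 1.55 Å at the end of the path. The saddle point has C3-C1 of length 2.11 Å. The guess of 2.11 Å for C3-C1 came out right to the printed digit. The other new bond shows C8-C7 measuring 2.32 Å at the saddle. The guess of 2.55 Å for C8-C7 was 0.23 Å too long. The drawing leaves out a hydrogen bond from a hydrogen on nitrogen of the aryl cyclohexyl thiourea to a carbonyl oxygen, present at all three points. The drawing leaves out a hydrogen bond from another hydrogen on nitrogen of the aryl cyclohexyl thiourea to a carbonyl oxygen, present at all three points. The carbonyl group on the alkene lies away from the diene (exo), and the other approach is not told here.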